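Start with what sits on the reacting atoms in `C[C:9]#[N+:7][CH2-:5].CC(C)N(C)[C:6]#[N:3]>>CC(C)N(C)[C:6]1=[N:3][CH2:5][N:7]=[C:9]1C`.

The step drawn here, read from left to right, is a 1,3-dipolar cycloaddition of a nitrile ylide to a cyano group.

In the ylide `[CH2-:5][N+:7]#[C:9]C`, C9 carries a methyl group and is drawn with a triple bond to N7, which bears the formal positive charge. N7 is joined by a single bond to C5, a methylene end that bears the formal negative charge. In the other molecule, `CC(C)N(C)[C:6]#[N:3]`, the cyano carbon C6 sits on an amine nitrogen, and that nitrogen carries one methyl group and one isopropyl group. N3, the other end of the cyano group, carries no substituent. Two bonds form: C9-C6 joins the methyl-bearing carbon of the ylide to the cyano carbon, and C5-N3 joins the methylene end to the cyano nitrogen. The product `C[C:9]1=[N:7][CH2:5][N:3]=[C:6]1N(C)C(C)C` is a five-membered ring with no formal charges. C6-N3, a triple bond in the cyano group, is drawn as a double bond in the product. The ylide's triple bond is likewise drawn as a double bond there, and C5 is a ring methylene between N3 and N7.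

Nothing was optimised in a solvent model: the gas-phase geometries are kept, and the energy in such a model is computed on them as they are; a barrier is counted from the separated molecules; the level is B3LYP-D3(BJ)/def2-SVP throughout, and the kind of energy is electronic. For this step a barrier of 6.3 kcal/mol in the gas phase stands beside one of 9.7 kcal/mol in a conductor-like polarizable continuum model of acetonitrile; the shift with the change of medium is +3.4 kcal/mol. Among the steps counted for the class, 34 in all, the shift of the barrier has +2.0 kcal/mol as its median and +0.4 kcal/mol to +3.8 kcal/mol as the span of eight in ten; this step is one of the counted; it lies within that span. When a further step of the class is taken up, the barrier in the conductor-like model of acetonitrile is estimated as the one in the gas phase plus 2.0 kcal/mol, in most cases within 1.8 kcal/mol, the span's greatest distance from the median; the margin is on the shift alone, not on how true the continuum model is; at 1.8 kcal/mol the margin is over half of the median's 2.0 kcal/mol: the rule says which way the barrier shifts rather than how far. This step's barrier by the rule is 6.3 kcal/mol plus 2.0 kcal/mol, which is 8.3 kcal/mol, and the calculation in the conductor-like model of acetonitrile has 9.7 kcal/mol; the gap, 1.4 kcal/mol, lies inside the margin; without the 2.0 kcal/mol of the rule the gap is 3.4 kcal/mol.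

How often such an estimate holds was counted on some computed cases of the class; for further cases it may hold less often.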